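`CO[C:6](=[O:3])[CH2:8][Si:7](C)(C)C>>CO[C:6]([O:3][Si:7](C)(C)C)=[CH2:8]` and `C[Si:7](C)(C)[CH2:8][C:6](C1CC1)=[O:3]>>C[Si:7](C)(C)[O:3][C:6](C1CC1)=[CH2:8]`.

One class holds both reactions shown: taken from left to right as drawn, either one is a 1,3-shift of a silyl group from carbon to oxygen.

Both reactions share the same chain of reacting atoms: a trimethylsilyl group whose silicon is Si7, a methylene carbon C8, a carbonyl carbon C6 and its oxygen O3. On the left-hand side stands an ester in the methoxy member and a ketone in the cyclopropyl member; in each, Si7 is bonded to C8, C8 to C6, and C6 to O3 by a double bond. On the right-hand side the methoxy member has a silyl ketene acetal and the cyclopropyl member a silyl enol ether, each with C8 as a terminal methylene. In both reactions the Si7-O3 bond forms and the Si7-C8 bond is lost. C8-C6 rises to a double bond, and C6-O3 drops to a single bond. The one group that is changed stands on C6: a methoxy group, bonded through its oxygen, in the methoxy member, and a three-membered carbon ring, bonded through one ring carbon, in the cyclopropyl member. On both sides of either reaction this group is attached directly to C6, an atom whose bonds to C8 and O3 change. Si7 stands one atom removed from C6, through C8 on the left-hand side and through O3 on the right-hand side.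

The level B3LYP-D3(BJ)/def2-SVP and electronic energy are common to the four reaction energies; lower means further towards the negative; at 1.0 kcal/mol or less apart, two reaction energies are too close to call; either member's reaction energy is a difference between the reactant and the product, each at its lowest located minimum: right-hand side less left-hand side; the same structures, those optimised in the gas phase, are used in both media.

In the gas phase the methoxy member shows a reaction energy of 4.9 kcal/mol, the cyclopropyl member one of -5.8 kcal/mol; the cyclopropyl member's reaction energy is the lower of the two, by 10.7 kcal/mol.

The methoxy member has a reaction energy of 6.1 kcal/mol in a conductor-like polarizable continuum model of acetonitrile, the cyclopropyl member one of -3.8 kcal/mol; the difference comes to 9.9 kcal/mol, and the lower value belongs to the cyclopropyl member.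

Subtracting the methoxy member's reaction energy from the cyclopropyl member's gives the energy of a formal exchange: the cyclopropyl member's reaction forwards, the methoxy member's backwards.

As the medium changes, the methoxy member's reaction energy shifts by +1.2 kcal/mol, the cyclopropyl member's by +2.0 kcal/mol; with its sign, the difference is -10.7 kcal/mol before and -9.9 kcal/mol after the change, 0.8 kcal/mol apart.

In this class, where 196 pairs of 185 reactions are counted, by size, reaction energies shift by 1.9 kcal/mol in the median and differences change by 0.4 kcal/mol; eight in ten differences change by no more than 0.7 kcal/mol; a lower member can be named in the gas phase in 145 pairs: in the conductor-like model of acetonitrile the same member is lower in 135, the other in none, and the call is too close in 10; that count includes this pair.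

If a further pair from the class is to be judged, the difference in the gas phase is kept as the estimate in the conductor-like model of acetonitrile, with 0.7 kcal/mol either way covering eight cases out of ten; of the 145 ranked pairs the ranking survives in 135; single reaction energies are shifted at least twice as much, 1.9 kcal/mol against 0.4 kcal/mol in the median; what is measured is the change of medium, not the error of the continuum model.

In this pair the difference changes by 0.8 kcal/mol, outside the rule's 0.7 kcal/mol; the ranking is the same both times: the cyclopropyl member lies lower in the gas phase and in the conductor-like model of acetonitrile.

How often such an estimate holds was counted on some computed cases of the class; for further cases it may hold less often.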